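The bonds that have to be made and broken stand between the labelled atoms of this reaction: `C[CH:9]=[N+:2]=[N-:7].C[C:4]1=[CH:1]C(=O)OC1=O>>C[C@H:9]1[N:2]=[N:7][C@:4]2(C)C(=O)OC(=O)[C@H:1]12`. The step drawn here, read from left to right, is a 1,3-dipolar cycloaddition of a diazo compound to an alkene.

Which bonds change? Two bonds form: C9-C1 joins the diazo carbon to the alkene carbon that bears a hydrogen, and N7-C4 joins the outer nitrogen to the alkene carbon that bears a methyl group. No bond breaks outright in the drawing. C9-N2 drops to a single bond, and C1-C4 drops to a single bond.

What does the diazo compound bring? It is diazoethane, `C[CH:9]=[N+:2]=[N-:7]`. C9 carries a methyl group and a hydrogen and is double-bonded to N2, which is double-bonded to N7. N2 bears the formal positive charge and N7 the formal negative charge.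

What does the alkene bring? It is citraconic anhydride, `C[C:4]1=[CH:1]C(=O)OC1=O`, a ring of five atoms: C1, C4, two carbonyl carbons and the ring oxygen between those two. C4 carries the methyl group and one carbonyl carbon; C1 carries a hydrogen and the other carbonyl carbon.

What stands at the saddle point? There C9, N2, N7, C4 and C1, the reacting atoms, form a ring of five atoms.

What is new in the product, `C[C@H:9]1[N:2]=[N:7][C@:4]2(C)C(=O)OC(=O)[C@H:1]12`? A ring closes through C9, N2, N7, C4 and C1, and it shares C1-C4 with the anhydride ring. N2 and N7 are joined by a double bond and carry no formal charge. C9, C1 and C4 are now stereocentres.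

Counted from the separated molecules: electronic energies, gas phase, geometries from B3LYP-D3(BJ)/def2-SVP throughout. Between B3LYP-D3(BJ)/def2-SVP and B3LYP-D3(BJ)/def2-TZVP this step's barrier moves by +2.5 kcal/mol: from 3.3 kcal/mol to 5.8 kcal/mol. Of its class 633 steps are computed alike: for them that move has a median of +2.9 kcal/mol, and eight of ten lie between +2.1 kcal/mol and +4.3 kcal/mol: this step lies inside that span. For a next step of this class computed alike: add the class's median to the barrier at B3LYP-D3(BJ)/def2-SVP and allow for 1.4 kcal/mol: so near the sum came to the barrier at B3LYP-D3(BJ)/def2-TZVP in eight of ten or more of these steps. This step's own sum, 6.2 kcal/mol, misses its barrier at B3LYP-D3(BJ)/def2-TZVP by 0.4 kcal/mol: within the allowance.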